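`C[Si-:1](C)[S@H+:3]CCC(F)F`

Si1-H3 and S3-H3 are the two bonds to watch: which one has to be made, and which one broken? Here is the step as drawn: `C[Si-:1](C)[S@H+:3]CCC(F)F>>C[SiH:1](C)[S:3]CCC(F)F`. As drawn, from left to right, this step is a shift of a hydrogen from sulfur to silicon in the Lewis adduct of a silylene with a single thiol molecule, the second half of the insertion into the S-H bond, computed in the gas phase.

What do you have on the left? You have `C[Si-:1](C)[SH+:3]CCC(F)F`, a single molecule with two formal charges on directly bonded atoms: Si1 is the negative centre and S3 the positive one. What sits on those two atoms? Si1 bears two methyl groups and no hydrogen. S3 bears H3 and a chain of three carbons, with two methylene groups next to the sulfur and both fluorine atoms on the far carbon. And on the right? You have `C[SiH:1](C)[S:3]CCC(F)F`, a neutral molecule in which neither Si1 nor S3 has a formal charge. Which bond is new there? Si1-H3 forms, which gives the silicon its hydrogen. Which bond is gone? S3-H3 breaks, and S3 has no hydrogen left.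

The geometries, the harmonic frequencies and the energies all come from one level, B3LYP-D3(BJ)/def2-SVP in the gas phase; throughout this class one molecule becomes another; for both reaction energies the reactant side's energy is taken off the product side's: a difference between the reactant and the product, each at its lowest located minimum; free energies are for ideal gases at 298.15 K, each species at 1 atm; the entropy term of a correction is minus that temperature times the change of entropy, so a loss of entropy gives it a plus sign. This step has an electronic reaction energy of -54.3 kcal/mol; in free energy it stands at -52.6 kcal/mol: a correction of +1.7 kcal/mol. The number of molecules stays the same, so translation and nearly all rotation carry over: the entropy term alone comes to +1.2 kcal/mol; the rest of the correction, +0.5 kcal/mol, is zero-point energy and thermal enthalpy. For the 17,607 computed steps of whatever class in which one molecule becomes another, the largest with 26 non-hydrogen atoms, the median correction is +0.1 kcal/mol, four in five from -1.6 kcal/mol to +3.1 kcal/mol; a step of an unknown class can go by the rule by the count of molecules: its electronic reaction energy alone, with a margin of 3.0 kcal/mol. +1.3 kcal/mol is the median correction of 141 counted steps of this one class; four in five of them lie from +0.5 kcal/mol to +2.2 kcal/mol; this step's own correction lies inside that range. With the class known, add 1.3 kcal/mol to a further step's electronic reaction energy to get the one in free energy, with a margin of 0.9 kcal/mol, and at least four in five of the counted corrections lie that near the median; it is the correction's spread that the margin measures: how accurate the reaction energy is at this level is another matter; this class's margin exceeds half of its median correction (0.9 kcal/mol against 1.3 kcal/mol): four in five counted steps are corrected the same way, by anything from +0.5 kcal/mol to +2.2 kcal/mol, so the class's rule gives the sign rather than the amount. On this step the rule by the count of molecules adds nothing: -54.3 kcal/mol against -52.6 kcal/mol computed, 1.7 kcal/mol apart, inside the count's margin of 3.0 kcal/mol. With the class known, -54.3 kcal/mol plus 1.3 kcal/mol comes to -53.0 kcal/mol, which leaves 0.4 kcal/mol to the computed -52.6 kcal/mol, inside the class's margin of 0.9 kcal/mol; on this step the class's rule is the closer of the two.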